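`C[SiH:2](C)[C:5](c1ccc(Br)cc1)=[O:4]`

A: Read the drawing first. Si2 carries two methyl groups and a hydrogen, and it sits on C5. C5 is the carbonyl carbon: it bears the para-bromophenyl ring and a double bond to O4.

B: Write the step out.

A: Here it is: `C[SiH:2](C)[C:5](c1ccc(Br)cc1)=[O:4]>>C[SiH:2](C)[O:4][C:5]c1ccc(Br)cc1`.

A: The step drawn here, read from left to right, is a 1,2-shift of silicon from carbon to oxygen in an acylsilane.

B: Which bonds must change as drawn?

A: Si2-O4 forms and Si2-C5 breaks. C5-O4 drops to a single bond, and C5 keeps only O4 and the ring as neighbours.

B: What would one expect from the structures alone?

A: The forecaster reasoned that silicon would bridge C5 and O4 through a three-centred transition state. It reasoned that silicon would lean toward the oxygen lone pairs, so that Si2-O4 would develop first and Si2-C5 would break afterwards.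

B: One motion or several?

A: The forecaster pictured one concerted motion through a single transition state, with no intermediate on the way.

B: And the position of that transition state?

A: The forecaster judged that the product would be less stable than the ketone. It concluded that the transition state should resemble the product and lie late.

B: The height of the barrier?

A: The forecaster weighed the partly broken silicon-carbon bond against the help of the aryl ring and guessed a figure.

B: Now the calculation. What are its terms?

A: Here the level is B3LYP-D3(BJ)/def2-SVP in the gas phase, energies are told in electronic energy and a barrier is measured from the minimum at the reactant end of the path, save where something else is named. Also, bond orders are Wiberg bond orders in the IAO basis.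

B: Where do Si2-O4 and Si2-C5 stand on the climb?

A: At 26% of the stretch of the path in which the bonds change, the electronic energy at B3LYP-D3(BJ)/def2-SVP in the gas phase is 35.7 kcal/mol above the minimum at the reactant end of the path, with Si2-O4 at 1.91 Å (bond order 0.35), Si2-C5 at 2.00 Å (0.58).

B: Where does the transition state lie?

A: The transition state lies at 33% of the stretch of the path in which the bonds change. The blind forecast that the transition state would be late does not hold: at the transition state the two forming and breaking bonds stand, on average, at 52% of their change in bond order; under 40% counts as early and over 60% as late, so it is central; the per cent of the stretch measures something else, the place on the way.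

B: How high is the top of the path?

A: The climb comes out as a barrier of 29.1 kcal/mol above the minimum at the reactant end of the path, in electronic energy at ωB97M-V/def2-TZVP//B3LYP-D3(BJ)/def2-SVP in the gas phase. Beside it stands a barrier of 36.0 kcal/mol above the minimum at the reactant end of the path, in electronic energy at B3LYP-D3(BJ)/def2-SVP in the gas phase. The blind forecast of 28.0 kcal/mol for the barrier in electronic energy above the minimum at the reactant end of the path at B3LYP-D3(BJ)/def2-SVP in the gas phase lies 8.0 kcal/mol under the calculated value.

B: Do Si2-O4 and Si2-C5 change together or one after the other?

A: The blind forecast that Si2-O4 would change before Si2-C5 along the path has the numbers leaning in its favour: they put Si2-O4 ahead, though not by enough on every measure for a firm call. Each bond has its own mark: Si2-O4 reaches half of its change at 27% of the stretch of the path in which the bonds change, and Si2-C5 reaches half of its change at 37% of that stretch.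

B: How many stages does the path have?

A: The blind forecast that the path would run in one stage holds: the path has a single stage.

B: And where do Si2-O4 and Si2-C5 stand past the top?

A: At 99% of the stretch of the path in which the bonds change, the electronic energy at B3LYP-D3(BJ)/def2-SVP in the gas phase is 31.6 kcal/mol above the minimum at the reactant end of the path, with Si2-O4 at 1.75 Å (bond order 0.63), Si2-C5 at 2.46 Å (0.10). The step as a whole has a reaction energy that comes to 30.3 kcal/mol between the minima at the two ends of the path, in electronic energy at B3LYP-D3(BJ)/def2-SVP in the gas phase.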